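The ethoxy member: `C=C/[CH:6]=[N+:8](/C)[O-:5].CCO[C:9]#[CH:4]>>C=C[C@@H:6]1[N:8](C)[O:5][C:9](OCC)=[CH:4]1`. The cyclopropyl member: `C=C/[CH:6]=[N+:8](/C)[O-:5].C1CC1[C:9]#[CH:4]>>C=C[C@H:6]1[N:8](C)[O:5][C:9](C2CC2)=[CH:4]1`. Taken from left to right as drawn, each of the two reactions is a 1,3-dipolar cycloaddition of a nitrone to an alkyne.

The single change between the two structures is the group on C9: the ethoxy member has an ethoxy group, joined to C9 through its oxygen, and the cyclopropyl member has a cyclopropyl group, joined to C9 through a carbon of its three-membered ring. On the left-hand side of each reaction stand two molecules, the same nitrone in both members and a terminal alkyne. The nitrone carries a formal positive charge on N8 and a formal negative charge on O5, with a double bond between C6 and N8; the alkyne has its triple bond between C4, which bears hydrogen, and C9. On the right-hand side stands one neutral molecule with a five-membered ring of C6, N8, O5, C9 and C4. C6-C4 forms, and O5-C9 forms. C6-N8 drops to a single bond, and C4-C9 drops to a double bond. The two formal charges are gone, and no bond between labelled atoms is gone altogether. C9 is an atom whose bonds change, and the varied group sits directly on it on both sides: on the left at one end of the alkyne, on the right on the ring carbon that holds O5 and the double bond to C4.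

Neither the kind of energy nor the medium changes: each number is an electronic reaction energy in the gas phase; lower means further towards the negative; at 1.0 kcal/mol or less apart, two reaction energies are too close to call; both reaction energies are defined alike: the difference between the separate, relaxed molecules of the two sides, with the left-hand side subtracted; at neither level is a structure relaxed again: reactants and products stand as optimised at B3LYP-D3(BJ)/def2-SVP. Taken at B3LYP-D3(BJ)/def2-SVP, the reaction energy is -52.3 kcal/mol in the ethoxy member's case and -42.8 kcal/mol in the cyclopropyl member's: the ethoxy member is lower in reaction energy by 9.5 kcal/mol. The reaction energies at ωB97M-V/def2-TZVP are -56.9 kcal/mol (the ethoxy member) and -46.7 kcal/mol (the cyclopropyl member); the ethoxy member's reaction energy is the lower of the two, by 10.2 kcal/mol. Subtracting the ethoxy member's reaction energy from the cyclopropyl member's gives the energy of a formal exchange: the cyclopropyl member's reaction forwards, the ethoxy member's backwards. The ethoxy member's reaction energy shifts by -4.6 kcal/mol between B3LYP-D3(BJ)/def2-SVP and ωB97M-V/def2-TZVP; the cyclopropyl member's shifts by -3.9 kcal/mol; the difference reads +9.5 kcal/mol at B3LYP-D3(BJ)/def2-SVP and +10.2 kcal/mol at ωB97M-V/def2-TZVP and so changes by 0.7 kcal/mol. Within the class (474 counted pairs from 451 reactions), 0.7 kcal/mol is the median size of a difference's change, 1.0 kcal/mol that of a reaction energy's shift; in eight pairs out of ten the change is 1.9 kcal/mol or less; ranking is possible at B3LYP-D3(BJ)/def2-SVP for 310 pairs: at ωB97M-V/def2-TZVP the ranking comes out the same in 280, opposite in 1, too close to call in 29; the pairs counted for the class include this pair. For a pair of the class that was not counted, carry the difference at B3LYP-D3(BJ)/def2-SVP over unchanged; eight times out of ten the difference at ωB97M-V/def2-TZVP lies within 1.9 kcal/mol of that; the lower member stays the lower in 280 of 310 pairs that can be ranked; for a single reaction energy the median shift is 1.0 kcal/mol: above a difference's 0.7 kcal/mol, yet under twice that; agreement between the two settings is counted; the accuracy of either level is a separate matter. This pair: a change of 0.7 kcal/mol in the difference, within the 1.9 kcal/mol that covers eight pairs in ten; the ethoxy member stays the lower member, at B3LYP-D3(BJ)/def2-SVP and at ωB97M-V/def2-TZVP.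

How often such an estimate holds was counted on some computed cases of the class; for further cases it may hold less often.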